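Let's start with the step as drawn, `Cl[C:9]#[N+:3][N-:7]c1ccccc1.CCC[C:8]#[N:1]>>CCC[c:8]1[n:7](-c2ccccc2)[n:3][c:9](Cl)[n:1]1`, and look at what sits on each reacting atom. In the first molecule you find a chain of three heavy atoms, C9, N3 and N7. C9 carries the chlorine, and C9-N3 is drawn as a triple bond. N3 in the middle has a formal plus charge and no substituent. N7 at the other end has a formal minus charge and carries the phenyl ring. What about the second molecule? It is a butyronitrile: C8 carries the propyl chain and is drawn with a triple bond to N1, which bears nothing else.

As drawn, from left to right, this step is a 1,3-dipolar cycloaddition of a nitrile imine to a cyano group.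

Which bonds must form? Two of them, C9-N1 and N7-C8. Read the product and you see what they make: a ring of five atoms, running C8, N7, N3, C9, N1. Three of those atoms come from one molecule and two from the other, and the chlorine, the phenyl ring and the propyl chain all stay where they were. At the saddle point the reacting atoms form a ring of five atoms.

Where does that saddle point come from? It and the minima on both sides were optimised at B3LYP-D3(BJ)/def2-SVP, and every other level here is a single point on those geometries. Here the level is B3LYP-D3(BJ)/def2-SVP in the gas phase, energies are told in electronic energy and a barrier is measured from the separated molecules, save where something else is named.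

Now you have two open questions for this one saddle point. Which way does the barrier shift at PBE0-D3(BJ)/def2-TZVP? With B3LYP-D3(BJ)/def2-SVP as the reference, PBE0-D3(BJ)/def2-TZVP//B3LYP-D3(BJ)/def2-SVP gives a barrier, counted from the separated molecules, that is 1.5 kcal/mol higher, in electronic energy in the gas phase. And at ωB97X-D/def2-SVP? With B3LYP-D3(BJ)/def2-SVP as the reference, ωB97X-D/def2-SVP//B3LYP-D3(BJ)/def2-SVP gives a barrier, counted from the separated molecules, that is 2.7 kcal/mol higher, in electronic energy in the gas phase.

So how high is the barrier itself at each level? The barrier in electronic energy above the separated molecules in the gas phase, always with the saddle point and the minima on both sides as optimised at B3LYP-D3(BJ)/def2-SVP, comes to 3.4 kcal/mol at B3LYP-D3(BJ)/def2-SVP, 4.9 kcal/mol at PBE0-D3(BJ)/def2-TZVP and 6.1 kcal/mol at ωB97X-D/def2-SVP.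

Now turn to the two ends of the path. What energy lies between the relaxed molecules on the left and the product on the right? The calculation gives a reaction energy of -82.5 kcal/mol between the separate, relaxed molecules of the two sides, in electronic energy at B3LYP-D3(BJ)/def2-SVP in the gas phase. Next comes a reaction energy of -87.2 kcal/mol between the separate, relaxed molecules of the two sides, in electronic energy at PBE0-D3(BJ)/def2-TZVP//B3LYP-D3(BJ)/def2-SVP in the gas phase. Then comes a reaction energy of -93.3 kcal/mol between the separate, relaxed molecules of the two sides, in electronic energy at ωB97X-D/def2-SVP//B3LYP-D3(BJ)/def2-SVP in the gas phase.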